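`C[C:6](C/[N:7]=[C:3](/C)N)=[O:8]`

Let us start with the ring of atoms in which the bonds change: C6, N7, C3 and O8, four reacting atoms closing on themselves at the saddle point. We draw the reactant `C[C:6](C/[N:7]=[C:3](/C)N)=[O:8]` on the left. C6 is the ketone carbon and carries O8 as its carbonyl oxygen. A methylene group links C6 to N7, and N7 is doubly bonded to C3, which carries a methyl group and an amino group.

Now the product, `C[C@@:6]12C[N:7]1[C@:3](C)(N)[O:8]2`. Two bonds form. C6-N7 forms, and with the methylene carbon in between we get a three-membered ring. C3-O8 forms, and the oxygen now bridges the two carbons. To pay for that, C6-O8 drops to a single bond and C3-N7 drops to a single bond. The whole step on the board is `C[C:6](C/[N:7]=[C:3](/C)N)=[O:8]>>C[C@@:6]12C[N:7]1[C@:3](C)(N)[O:8]2`.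

What do we want to know? How high is the saddle point above the open-chain minimum? And how far does that number depend on the level we quote it at? We have one set of structures, the saddle point and the minima on both sides, found at B3LYP-D3(BJ)/def2-SVP; the other levels are single points on those structures.

Before any energy goes on the board we fix our convention: barriers are counted from the minimum at the reactant end of the path; unless something else is named they are given in electronic energy, in the gas phase, at B3LYP-D3(BJ)/def2-SVP.

We take the shifts ahead of the barriers. We begin with the dispersion term, asking what it does to the climb: at B3LYP-D3(BJ)/def2-SVP, in electronic energy, the D3(BJ) dispersion term moves the barrier, counted from the minimum at the reactant end of the path, by 0.4 kcal/mol, which counts as about the same. Next we change both the method and the basis set, and here set against B3LYP-D3(BJ)/def2-SVP, ωB97M-V/def2-TZVP//B3LYP-D3(BJ)/def2-SVP lowers the barrier, counted from the minimum at the reactant end of the path, by 3.0 kcal/mol, both in electronic energy in the gas phase.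

Now the barriers themselves, written one under the other beside the drawing. In the calculation, the barrier in electronic energy above the minimum at the reactant end of the path in the gas phase, always with the saddle point and the minima on both sides as optimised at B3LYP-D3(BJ)/def2-SVP, comes to 57.4 kcal/mol at B3LYP-D3(BJ)/def2-SVP, 57.7 kcal/mol at B3LYP/def2-SVP and 54.3 kcal/mol at ωB97M-V/def2-TZVP.

There remains the question of where the bicyclic product lies relative to the open chain. At the geometry's own level we write down a 44.9 kcal/mol reaction energy in electronic energy between the minima at the two ends of the path at B3LYP-D3(BJ)/def2-SVP in the gas phase. With the dispersion term left out, the computed value is a 44.9 kcal/mol reaction energy in electronic energy between the minima at the two ends of the path at B3LYP/def2-SVP//B3LYP-D3(BJ)/def2-SVP in the gas phase. For the third level the board takes a 38.0 kcal/mol reaction energy in electronic energy between the minima at the two ends of the path at ωB97M-V/def2-TZVP//B3LYP-D3(BJ)/def2-SVP in the gas phase.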